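The groups on and next to the reacting atoms can be read from the step as drawn, `C=[C:7]([CH:8]=[O:9])[CH2:6]C.N[OH:3]>>C=[C:7]([O:3]N)[CH:8]([OH:9])[CH2:6]C`. A class here gathers steps in which the same bonds change; in this step a carbon-carbon bond forms, a carbon-oxygen bond forms, a hydrogen-oxygen bond forms, a carbon-carbon bond breaks, a hydrogen-oxygen bond breaks and a carbon-oxygen double bond becomes a single bond; its fellow members are steps that start from two molecules, from a public data set, recomputed here. Of a structure only the changing bonds, and which of them have an atom in common, decide on membership; 10 non-hydrogen atoms is the largest member's size. In `C=[C:7]([CH:8]=[O:9])[CH2:6]C`, an unsaturated aldehyde, C7 carries three groups: a terminal methylene joined by a double bond, the formyl carbon C8, and an ethyl group attached through its methylene carbon C6. The formyl carbon C8 bears one hydrogen and a double bond to O9, and C6 bears a methyl group and two hydrogens. The other reactant, `N[OH:3]`, is hydroxylamine, in which O3 is bonded to the amino nitrogen and to H3. The ethyl group shifts from C7 to C8: C6-C7 breaks and C8-C6 forms. O3-H3 breaks and O9-H3 forms, which carries H3 from the hydroxyl oxygen of hydroxylamine to the carbonyl oxygen. C7-O3 forms, and C8-O9 drops to a single bond. At the saddle point the reacting atoms form a ring of six atoms. New in the product, `C=[C:7]([O:3]N)[CH:8]([OH:9])[CH2:6]C`, are the aminooxy group on C7 and, on C8, the ethyl group and a hydroxyl group. On geometries from B3LYP-D3(BJ)/def2-SVP throughout: electronic energies in the gas phase, with barriers from the separated molecules. +0.4 kcal/mol: by so much this step's barrier moves from M06-2X/def2-TZVP, 78.1 kcal/mol, to ωB97M-V/def2-TZVP, 78.5 kcal/mol. Of its class 33 steps are computed alike: for them that move has a median of -0.2 kcal/mol, and eight of ten lie between -0.8 kcal/mol and +0.6 kcal/mol: this step lies inside that span. The class's median move is small, -0.2 kcal/mol, so it is the allowance that counts; for a next step computed alike expect the barrier at ωB97M-V/def2-TZVP within 0.8 kcal/mol of its barrier at M06-2X/def2-TZVP plus the class's median: eight of ten or more of the counted steps lay inside. Left as it stands, this step's 78.1 kcal/mol at M06-2X/def2-TZVP lies 0.4 kcal/mol from its barrier at ωB97M-V/def2-TZVP; once the median is added the distance is 0.6 kcal/mol (the sum: 77.9 kcal/mol): within the allowance; on this step the median added makes the miss larger, not smaller. This step belongs to the 33 steps counted.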